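I start with the drawing. `[CH:1]#[N+:2][CH2-:7].FC(F)(F)[C:6]1=[CH:3]CCC1>>FC(F)(F)[C@@:6]12CCC[C@@H:3]1[CH2:7][N:2]=[CH:1]2` The trifluoromethyl group sits on C6. C3, the other alkene carbon, carries one hydrogen. The alkene belongs to a five-membered carbon ring. In the ylide, C1 carries one hydrogen and a triple bond to N2. N2 holds the formal plus charge. C7 is the methylene end, with the formal minus charge. Two bonds must form. C1-C6 is a new bond at the carbon with the trifluoromethyl group. C7-C3 is a new bond at the carbon with the hydrogen. C6-C3 drops to a single bond, and C1-N2 drops from a triple to a double bond. That settles the drawing.

The step drawn here, read from left to right, is a 1,3-dipolar cycloaddition of a nitrile ylide to an alkene.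

Now the energies. I take the saddle point and the minima on both sides as optimised at B3LYP-D3(BJ)/def2-SVP. Every other level is a single point on those geometries. How high is the barrier at each level? How far does each level stand from the geometry's own value? Unless something else is named, barriers are counted from the separated molecules and given in electronic energy, in the gas phase, at B3LYP-D3(BJ)/def2-SVP.

The geometry's own level gives a barrier that comes to 2.0 kcal/mol in electronic energy above the separated molecules at B3LYP-D3(BJ)/def2-SVP in the gas phase. The first single point brings a barrier that comes to 1.8 kcal/mol in electronic energy above the separated molecules at M06-2X/6-31G(d)//B3LYP-D3(BJ)/def2-SVP in the gas phase. The same saddle point carries a barrier that comes to 8.2 kcal/mol in electronic energy above the complex of the two partners at M06-2X/6-31G(d)//B3LYP-D3(BJ)/def2-SVP in the gas phase. Keep basis-set superposition in mind: with a double-zeta basis, partners that sit close use each other's basis functions, so the complex and the saddle point both come out a few kcal/mol too low relative to the separated molecules. I note that and move on to the next single point.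

This one brings a barrier that comes to 1.2 kcal/mol in electronic energy above the separated molecules at PBE0-D3(BJ)/def2-SVP//B3LYP-D3(BJ)/def2-SVP in the gas phase. Its companion figure is a barrier that comes to 7.0 kcal/mol in electronic energy above the complex of the two partners at PBE0-D3(BJ)/def2-SVP//B3LYP-D3(BJ)/def2-SVP in the gas phase. The last single point brings a barrier that comes to 5.1 kcal/mol in electronic energy above the separated molecules at ωB97X-D/6-311+G(d,p)//B3LYP-D3(BJ)/def2-SVP in the gas phase.

Next I look at the far end of the step, in the same order of levels. The geometry's own level yields a -72.7 kcal/mol reaction energy in electronic energy between the separate, relaxed molecules of the two sides at B3LYP-D3(BJ)/def2-SVP in the gas phase. The first single point yields a -83.1 kcal/mol reaction energy in electronic energy between the separate, relaxed molecules of the two sides at M06-2X/6-31G(d)//B3LYP-D3(BJ)/def2-SVP in the gas phase. The second yields a -82.5 kcal/mol reaction energy in electronic energy between the separate, relaxed molecules of the two sides at PBE0-D3(BJ)/def2-SVP//B3LYP-D3(BJ)/def2-SVP in the gas phase. The third yields a -79.0 kcal/mol reaction energy in electronic energy between the separate, relaxed molecules of the two sides at ωB97X-D/6-311+G(d,p)//B3LYP-D3(BJ)/def2-SVP in the gas phase.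

That leaves the shifts against the geometry's own level, and I keep the same order. Set against B3LYP-D3(BJ)/def2-SVP, M06-2X/6-31G(d)//B3LYP-D3(BJ)/def2-SVP moves the barrier, counted from the separated molecules, by 0.2 kcal/mol: the two values count as about the same; both barriers are in electronic energy in the gas phase. I go on to the second single point. Set against B3LYP-D3(BJ)/def2-SVP, PBE0-D3(BJ)/def2-SVP//B3LYP-D3(BJ)/def2-SVP moves the barrier, counted from the separated molecules, by 0.8 kcal/mol: the two values count as about the same; both barriers are in electronic energy in the gas phase. One level remains. Set against B3LYP-D3(BJ)/def2-SVP, ωB97X-D/6-311+G(d,p)//B3LYP-D3(BJ)/def2-SVP raises the barrier, counted from the separated molecules, by 3.1 kcal/mol; both barriers are in electronic energy in the gas phase.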